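What did the forecaster fasten on, seeing `CC(=O)[CH:9]=[N+:7]=[N-:6].O=C(C(F)(F)F)[C:5]1=[CH:1]CCC1>>CC(=O)[C@@H:9]1[N:7]=[N:6][C@@:5]2(C(=O)C(F)(F)F)CCC[C@@H:1]12`? The forecaster thought of the acetyl group on C9 and reasoned that it would make the diazo carbon a rather weak nucleophile.

The step drawn here, read from left to right, is a 1,3-dipolar cycloaddition of a diazo compound to an alkene. Partner A is `CC(=O)[CH:9]=[N+:7]=[N-:6]`, which bears N6, N7 and C9, and partner B is `O=C([C:5]1=[CH:1]CCC1)C(F)(F)F`, which bears C1 and C5. What can be read safely from the drawing? C9-C1 and N6-C5 are the two bonds that form, and C1-C5 and C9-N7 each drop to a single bond. C5 carries the trifluoroacetyl group, and C5 and C1 already sit in a ring of five carbons.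

What would those groups do to the step? The forecaster reasoned that the trifluoroacetyl group would polarise the ring alkene toward C1. It judged the pairing of the two partners mismatched in electronics, and it expected the barrier to carry that mismatch. Where should the bonds stand at the saddle point? The forecaster expected the contact of C9 with C1 to form ahead of the other bond. N6 closing onto the substituted carbon C5 should lag and keep a greater distance. The forecaster concluded that the transition state would be central, with one bond advanced and the other beginning.

Those are expectations. What has to be known now is a height, and a height needs a stated basis. What follows is electronic energy at ωB97M-V/def2-TZVP on geometries from B3LYP-D3(BJ)/def2-SVP in the gas phase, with each barrier counted from the separated molecules, wherever nothing else is named. Where does the path end? Between the two sides lies a reaction energy of -28.6 kcal/mol in electronic energy between the separate, relaxed molecules of the two sides at ωB97M-V/def2-TZVP//B3LYP-D3(BJ)/def2-SVP in the gas phase. That leaves the climb, and with it a question of cost: what is spent on bending the two partners, and what comes back between them? The 20.2 kcal/mol of electronic energy to distort partner A, the 10.7 kcal/mol of electronic energy to distort partner B and the electronic interaction energy of -23.9 kcal/mol between them add up to the barrier of 7.0 kcal/mol in electronic energy above the separated molecules at B3LYP-D3(BJ)/def2-SVP in the gas phase. The climb itself comes out as a barrier of 11.8 kcal/mol in electronic energy above the separated molecules at ωB97M-V/def2-TZVP//B3LYP-D3(BJ)/def2-SVP in the gas phase. The blind forecast of 20.0 kcal/mol for the barrier in electronic energy above the separated molecules at ωB97M-V/def2-TZVP//B3LYP-D3(BJ)/def2-SVP in the gas phase proved 8.2 kcal/mol too high.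

Next, the geometry. How close have C9 and C1 come at the saddle point? The optimised structure has a C9-C1 distance of 2.08 Å at the transition state. The forecast of 2.20 Å for C9-C1 proved 0.12 Å too long, which counts as a hit. And the pair N6 and C5? Here the geometry shows an N6-C5 distance of 2.41 Å. The forecast of 2.60 Å for N6-C5 proved 0.19 Å too long. What do those contacts become? The product end of the path has a C9-C1 distance of 1.55 Å at the product end of the path and an N6-C5 distance of 1.52 Å.

A distance alone leaves open how much bonding exists, and which partner supplies the electrons. Of the two orbital pairings, the gap from the HOMO of partner A to the LUMO of partner B at B3LYP-D3(BJ)/def2-SVP, 4.5 eV, is smaller than the gap from the HOMO of partner B to the LUMO of partner A at B3LYP-D3(BJ)/def2-SVP, 5.2 eV. Before any electrons are counted, the terms need fixing: by bond order is meant the Wiberg bond order in the IAO basis, by charge the IAO charge, at B3LYP-D3(BJ)/def2-SVP. Does charge really cross between the molecules at the saddle point? In the calculation, partner A has given up 0.15 e of charge at the transition state, and partner B has taken up 0.15 e of charge at the transition state.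

How much of each new bond exists at that point? The calculation has a C9-C1 bond order of 0.45 at the transition state and an N6-C5 bond order of 0.22. How far has each one come? C9-C1 has covered 47% of the way to its product bond order, and N6-C5 has covered 24% of the way to its product bond order. The bonds of the starting molecules must answer too, and the same structure has a C9-N7 bond order of 1.20, a C1-C5 bond order of 1.38 and an N7-N6 bond order of 2.34. One question remains: where on the path does the saddle point lie? On average the two forming bonds stand at 35% of their change in bond order. The blind forecast that the transition state would be central does not hold: this is an early transition state.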